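`[H]/[N:4]=[N:9]/[C:8]1(C)C=[CH:1]1.[H][H]`

Notes to self on this saddle point. Six atoms make the ring in which the bonds change at the transition state; going round, they are C1, Ha, Hb, N4, N9 and C8. The reactant `[H]/[N:4]=[N:9]/[C:8]1(C)C=[CH:1]1` carries a three-membered carbon ring. In that ring, C8 bears a methyl group and the two-nitrogen chain, with N9 on C8 and N4 at the end. Its partner is the hydrogen molecule `[H][H]`. Hb-Ha breaks, and its two hydrogens go to opposite ends of the ring of reacting atoms: C1-Ha forms at the ring carbon, and N4-Hb forms at the terminal nitrogen. C8-C1 breaks, which opens the carbon ring. N4-N9 drops to a single bond and C8-N9 rises to a double bond. The product `[CH2:1]=C/[C:8](C)=[N:9]\[NH2:4]` has the methyl group, a vinyl group ending in C1, and the double bond to N9 on C8, with N4 at the end of the chain.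

The saddle point and the minima on both sides were optimised at B3LYP-D3(BJ)/def2-SVP; every other level here is a single point on those structures. How high does this saddle point lie? How far does the number differ from level to level, and with which sign?

For these notes, unless something else is named, an energy here is an electronic energy at B3LYP-D3(BJ)/def2-SVP in the gas phase, and a barrier is counted from the separated molecules. On the same basis set, in electronic energy in the gas phase, the change from B3LYP-D3(BJ)/def2-SVP to B3LYP/def2-SVP//B3LYP-D3(BJ)/def2-SVP raises the barrier, counted from the separated molecules, by 2.5 kcal/mol. With a new functional and a new basis set, in electronic energy in the gas phase, the change from B3LYP-D3(BJ)/def2-SVP to M06-2X/def2-TZVP//B3LYP-D3(BJ)/def2-SVP raises the barrier, counted from the separated molecules, by 10.5 kcal/mol. With that basis set kept and another functional, in electronic energy in the gas phase, the change from B3LYP-D3(BJ)/def2-SVP to ωB97M-V/def2-TZVP//B3LYP-D3(BJ)/def2-SVP raises the barrier, counted from the separated molecules, by 9.2 kcal/mol.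

Now the barriers themselves, level by level. The calculation gives the saddle point a barrier in electronic energy above the separated molecules at B3LYP-D3(BJ)/def2-SVP in the gas phase that comes to 34.3 kcal/mol. The first single point yields a barrier in electronic energy above the separated molecules at B3LYP/def2-SVP//B3LYP-D3(BJ)/def2-SVP in the gas phase that comes to 36.8 kcal/mol. Next in that order stands a barrier in electronic energy above the separated molecules at M06-2X/def2-TZVP//B3LYP-D3(BJ)/def2-SVP in the gas phase that comes to 44.8 kcal/mol. The last single point yields a barrier in electronic energy above the separated molecules at ωB97M-V/def2-TZVP//B3LYP-D3(BJ)/def2-SVP in the gas phase that comes to 43.5 kcal/mol.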